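How high is the barrier of this step? That is your question, and the way to the answer starts at the drawing.

`[Rh+2:3]<-1<-2<-3<-4(<-[n:4]5c(N(C)C)nccc5-c5cc(OCc6ccccc6)c(OC)c[cH:1]5)([O:2]C(C(C)(C)C)=[O:6])<-[cH-]5[cH]4[cH]1[cH]2[cH]35>>[Rh+2:3]<-1<-2<-3<-4<-5([c:1]6cc(OC)c(cc6-c6[n:4]1c(ncc6)N(C)C)OCc1ccccc1)(<-[O:2]=C([OH:6])C(C)(C)C)<-[cH-]1[cH]5[cH]4[cH]3[cH]21`

The drawing shows a metalation of an aromatic carbon by rhodium, with the proton passed to a bound carboxylate. Before we read on, here is where the shapes and energies below come from. The geometries and energies were produced by a neural network potential, OrbMol v2. Now look at the metal. In the starting complex Rh3 holds cyclopentadienyl and pivalate. The pivalate sits on Rh3 through O2, and its other oxygen, O6, carries nothing yet. Rh3 has a further partner in N4, which belongs to a six-membered ring with two nitrogens and a dimethylamino group on the carbon between them. That ring is joined to a benzene ring with a methoxy group and a benzyloxy group, and C1, which carries H1, is the benzene carbon next to the ring junction.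

Which atoms move? As drawn, Rh3-C1 and H1-O6 form, and C1-H1 breaks. In the end form, Rh3, N4 and C1 belong to a new five-membered ring, and O2 stays on Rh3.

The drawing leaves a few things open. Where does C1 sit at the start? The drawing omits it, but at the start C1 is in contact with Rh3. What charge does the whole carry? The system is a cation with one charge, taken without a counterion. What does the barrier count? Opening the carboxylate chelate comes before this step and is not in the barrier.

Now follow the shape through the three points, starting with the metal and its new partner. Rh3-C1 runs from 2.44 Å through 2.15 Å at the saddle point to 2.01 Å. Then watch the hydrogen on its way from carbon to oxygen. C1-H1 goes from 1.08 Å in the first minimum to 1.31 Å at the saddle, and H1-O6 is 1.31 Å in the transition structure and 0.98 Å in the second minimum. The angle C1-H1-O6 measures 172° in the transition structure. Around the metal, the angle O2-Rh3-C1 is 93° at the saddle, and at the transition state the angle N4-Rh3-C1 is 78°, in the second minimum 80°. In the first minimum Rh3-O2 is 2.05 Å, at the saddle point 2.08 Å, in the second minimum 2.15 Å.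

That brings us to the energies. OrbMol v2 approximates ωB97M-V/def2-TZVPD, and a small network taught at this level on like steps corrected the electronic energies. With that settled, here is the answer to your question. Energies are gas-phase electronic energy, measured from the starting form. The step takes a climb of 10.8 kcal/mol to the saddle point. The barrier belongs to one initial conformer. The end lies 11.0 kcal/mol below the start, which leaves 21.8 kcal/mol for the reverse step. One note goes with all of these numbers. Zero-point energy is left out of the electronic energies, while a hydrogen moves in this step.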